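`O=[C:2]=[CH:8]Br.C1COC(C[CH:6]=[O:1])O1`

C2, the central carbon of the ketene `O=[C:2]=[CH:8]Br`, carries a doubly bonded oxygen on one side and C8 on the other. C8 bears the bromine and one hydrogen. In the aldehyde `[O:1]=[CH:6]CC1OCCO1`, O1 is doubly bonded to C6, and C6 bears one hydrogen and a methylene group. That methylene group links C6 to a five-membered acetal ring with two oxygen atoms. Two bonds form in this step: C8-C6 and C2-O1. C8-C2 and C6-O1 each drop to a single bond. The product `O=C1O[C@H](CC2OCCO2)[C@@H]1Br` has a four-membered ring with an oxygen atom and a carbonyl group in it, and the bromine sits on the ring carbon next to the carbonyl. The five-membered acetal ring is carried through as drawn, on its methylene group. How far each of these bonds has changed can be followed through its bond order, and the bond orders are of Wiberg's kind, in the IAO basis.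

From these structures one would expect C2 to be strongly electrophilic. The exocyclic oxygen and the bromine on C8 should both pull density from it. The forecaster reasoned that O1 would use its lone pairs to attack C2. C8 and C6 would then pair up to complete the ring. The forecaster argued that the bromine would make C8 less nucleophilic and would delay the carbon-carbon bond further. The forecaster concluded that C2-O1 should change before C8-C6, with the carbon-carbon bond forming only past the saddle point. The forecaster pictured one transition state on a path that would run in two stages. With the carbon-oxygen bond advanced and the carbon-carbon bond just started at that saddle point, the transition state should sit central in overall progress. For the height, the forecaster reasoned that an unactivated aldehyde and a damped ketene terminus would oppose reaction while the enhanced central carbon would assist it.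

Following the reaction from the reactant end calls for energies, and the level is B3LYP-D3(BJ)/def2-SVP in the gas phase and the energies are given in electronic energy, unless something else is named; a barrier is counted from the complex of the two partners. The calculation finds a transition state with a barrier in electronic energy above the complex of the two partners at B3LYP-D3(BJ)/def2-SVP in the gas phase that comes to 22.6 kcal/mol. Next to that value stands a barrier in electronic energy above the complex of the two partners at ωB97M-V/def2-TZVP//B3LYP-D3(BJ)/def2-SVP in the gas phase that comes to 24.8 kcal/mol. The blind forecast of 24.0 kcal/mol for the barrier in electronic energy above the complex of the two partners at B3LYP-D3(BJ)/def2-SVP in the gas phase came out 1.4 kcal/mol too high, which counts as a hit.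

Where does the transition state lie on the path? The transition state lies at 26% of the stretch of the path in which the bonds change. The blind forecast that the transition state would be central does not hold: judged by how far the bond changes have come, the transition state is early.

Do the two new bonds change together or one after the other? C2-O1 reaches half of its change at 30% of the stretch of the path in which the bonds change, and C8-C6 reaches half of its change at 37% of that stretch. The blind forecast that C2-O1 would change before C8-C6 along the path has the numbers leaning its way: they put C2-O1 ahead, though not by enough on every measure for a firm call.

Past the saddle point, attention goes to the lengths of the two new bonds and to the energy that goes with them. 49% into the stretch of the path in which the bonds change, the electronic energy at B3LYP-D3(BJ)/def2-SVP in the gas phase stands at 12.9 kcal/mol above the complex of the two partners; C8-C6 is 2.00 Å long (bond order 0.69), C2-O1 is 1.45 Å long (0.84). The place to look next is the product end of the stretch, with the same two bonds in view. 99% into that stretch the energy stands at -11.1 kcal/mol; C8-C6 is 1.60 Å long (bond order 0.94), C2-O1 is 1.39 Å long (0.98). For the shape of the whole path, the blind forecast that the path would run in two stages does not hold: the path runs in one stage.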